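Seeing `C[C:3]1(C)[CH:7]=[CH:2][C:5](CC#N)=[CH:1][S:4]1>>C[C:3](C)=[CH:7]/[CH:2]=[C:5](/CC#N)[CH:1]=[S:4]`, the forecaster pictured a ring that should unfold into an open chain. The step drawn here, read from left to right, is a six-electron ring opening of a 2H-thiopyran, in which the bond from sulfur to the saturated ring carbon breaks, to an open-chain thiocarbonyl compound with a cis middle double bond.

The ring as drawn has six members, one of them sulfur. Its atoms, going round from sulfur, are S4, C3, C7, C2, C5 and C1. C3 carries two methyl groups, and C5 carries the cyanomethyl group. S4-C3 breaks. C3-C7, C2-C5 and S4-C1 each rise to a double bond, while C7-C2 and C5-C1 each drop to a single bond. A sceptic needs three answers from this drawing: the height of the barrier, the length of S4-C3 at the transition state, and the place of that transition state on the path.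

What can be argued from the structures alone? The forecaster reasoned that the two methyl groups on C3 should support any positive character developing at that carbon. It reasoned that a long, soft bond to sulfur should be easy to stretch. The forecaster judged the carbon-sulfur double bond of the open form to be weak. The opening should then run uphill in free energy. The forecaster concluded that the transition state should look like the product, with S4-C3 well broken and the new chain of double bonds largely formed. From these arguments the forecaster guessed a figure for the barrier and a figure for the S4-C3 distance.

Energies come next, so their terms must be fixed. The level is B3LYP-D3(BJ)/def2-TZVP//B3LYP-D3(BJ)/def2-SVP in the gas phase, the energies are given in free energy (low modes after Grimme, 1 M) and a barrier is counted from the minimum at the reactant end of the path, unless something else is named. What does the open form cost against the ring? The calculation gives a 17.0 kcal/mol reaction energy in free energy (low modes after Grimme, 1 M) between the minima at the two ends of the path at B3LYP-D3(BJ)/def2-TZVP//B3LYP-D3(BJ)/def2-SVP in the gas phase.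

Does the surrounding medium matter for the climb? At B3LYP-D3(BJ)/def2-SVP, in electronic energy, the SMD (solvation model based on density) continuum model of acetonitrile in place of the gas phase moves the barrier, counted from the reactant at its lowest located minimum, by 0.1 kcal/mol: the two values count as about the same. A second medium comes in here: at B3LYP-D3(BJ)/def2-SVP, in electronic energy, the SMD (solvation model based on density) continuum model of toluene in place of the gas phase moves the barrier, counted from the reactant at its lowest located minimum, by 0.2 kcal/mol: the two values count as about the same.

How much does the height depend on the method chosen? On the geometries optimised at B3LYP-D3(BJ)/def2-SVP, the saddle point's and those of the minima on both sides, the barrier in free energy (low modes after Grimme, 1 M) above the minimum at the reactant end of the path in the gas phase comes to 22.0 kcal/mol at B3LYP-D3(BJ)/def2-SVP, 21.2 kcal/mol at B3LYP-D3(BJ)/6-31G(d), 27.9 kcal/mol at M06-2X/6-31G(d), 30.1 kcal/mol at ωB97M-V/def2-TZVP and 22.3 kcal/mol at B3LYP-D3(BJ)/def2-TZVP. The blind forecast of 27.0 kcal/mol for the barrier in free energy (low modes after Grimme, 1 M) above the minimum at the reactant end of the path at B3LYP-D3(BJ)/def2-TZVP//B3LYP-D3(BJ)/def2-SVP in the gas phase came out 4.7 kcal/mol too high.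

Energy alone leaves the shape of the path open. What does the path do between its ends? The path runs in two stages through a single transition state, with no minimum between them.

The geometry has to speak now, and with it the bonding. Bond orders are Wiberg bond orders in the IAO basis and charges are IAO charges, at B3LYP-D3(BJ)/def2-SVP. How long has S4-C3 become at the top of the climb? The path opens with an S4-C3 distance of 1.86 Å at the reactant end of the path and arrives at an S4-C3 distance of 2.68 Å at the transition state. The forecast of 2.45 Å for S4-C3 came out 0.23 Å too short.

A length speaks for one bond only. What of the others that shift? The calculation has S4-C3 with a bond order of 0.25, S4-C1 with a bond order of 1.57 and C3-C7 with a bond order of 1.47. Beside them stand C2-C5 with a bond order of 1.42, C7-C2 with a bond order of 1.37 and C5-C1 with a bond order of 1.34.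

The remaining question is the distance covered toward the product. S4-C3 has covered 77% of the way to its product bond order at the transition state. On the place of this saddle point along the path, the blind forecast that the transition state would be late holds: this is a late transition state.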